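The molecule `C[N+:5](=[CH2:1])[N-:3]C(=O)c1ccccc1` is a dipole as drawn, with a positive charge on N5 and a negative charge on N3. Its carbon end C1 is a bare methylene group on N5, which also carries a methyl group. Its nitrogen end N3 bears a benzoyl group. The alkyne `CS[C:4]#[CH:6]` has a methylthio group on C4, and C6 carries one hydrogen.

Which bonds can form? The two ends of the dipole must meet the two ends of the triple bond, and there are two ways of pairing them. On the substituted carbon at nitrogen path the sulfur-bearing carbon goes to the nitrogen end: `C[N+:5](=[CH2:1])[N-:3]C(=O)c1ccccc1.CS[C:4]#[CH:6]>>CS[C:4]1=[CH:6][CH2:1][N:5](C)[N:3]1C(=O)c1ccccc1`. Here C1-C6 forms and N3-C4 forms, giving `CSC1=CCN(C)N1C(=O)c1ccccc1`, with the methylthio group on the ring carbon beside the benzoyl-bearing nitrogen. On the substituted carbon at carbon path the same carbon goes to the methylene end: `C[N+:5](=[CH2:1])[N-:3]C(=O)c1ccccc1.CS[C:4]#[CH:6]>>CS[C:4]1=[CH:6][N:3](C(=O)c2ccccc2)[N:5](C)[CH2:1]1`. Here C1-C4 forms and N3-C6 forms, giving `CS[C:4]1=[CH:6][N:3](C(=O)c2ccccc2)[N:5](C)[CH2:1]1`. Each product holds a ring of five atoms. In both, C1-N5 drops to a single bond and the triple bond of the alkyne becomes a double bond.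

What should the structures alone suggest? The forecaster reasoned that the benzoyl group would drain electron density from N3 and leave the dipole electron-poor as a whole. It expected the largest lobe of the lowest empty orbital of the dipole to lie on the carbon end C1. The sulfur lone pair should push density into the triple bond, and that donation should make the terminal carbon C6 the nucleophilic end of the alkyne. The forecaster argued that the leading frontier interaction would run from the occupied orbital of the alkyne to the empty orbital of the dipole. That interaction should join C1 with C6. The forecaster reasoned that the rival pairing of C1 with C4 would be electronically mismatched. It judged that the electronic preference would outweigh the advantage of setting the methylthio group beside the small methylene. The forecaster expected that the path with the substituted carbon at nitrogen would have the lower barrier, and that a gap would separate the two.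

Unless something else is named, an energy here is an electronic energy at ωB97M-V/def2-TZVP on geometries from B3LYP-D3(BJ)/def2-SVP in the gas phase and a barrier is counted from the separated molecules. On the two barriers, the blind forecast that the substituted carbon at nitrogen path would have the lower barrier does not hold: the barrier in electronic energy above the separated molecules at ωB97M-V/def2-TZVP//B3LYP-D3(BJ)/def2-SVP in the gas phase on the substituted carbon at nitrogen path, 10.7 kcal/mol, is higher than that on the substituted carbon at carbon path, 9.3 kcal/mol. For the size of the gap, the blind forecast of 3.0 kcal/mol for the gap by which the substituted carbon at nitrogen path would lie below the other, both barriers taken in electronic energy above the separated molecules at ωB97M-V/def2-TZVP//B3LYP-D3(BJ)/def2-SVP in the gas phase, came out 4.4 kcal/mol too large.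

Where does that leave the two paths? The substituted carbon at carbon path is favoured over the substituted carbon at nitrogen path, of the paths computed. The barrier in electronic energy above the separated molecules at ωB97M-V/def2-TZVP//B3LYP-D3(BJ)/def2-SVP in the gas phase of the substituted carbon at nitrogen path lies 1.4 kcal/mol above that of the substituted carbon at carbon path. The levels tried divide between the two paths, and this verdict belongs to ωB97M-V/def2-TZVP.

The transition states come next. The bond orders are of Wiberg's kind, in the IAO basis, at B3LYP-D3(BJ)/def2-SVP. How far have the new bonds come at each saddle point? Take the substituted carbon at nitrogen path. C1-C6 stands at 36% of its change in bond order at the transition state of the substituted carbon at nitrogen path, and N3-C4 stands at 11% of its change in bond order. C1-C6 is further along than N3-C4 at the transition state of the substituted carbon at nitrogen path.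

The other path has its own pair of figures. C1-C4 stands at 26% of its change in bond order at the transition state of the substituted carbon at carbon path, and N3-C6 stands at 24% of its change in bond order. C1-C4 and N3-C6 are about equally far along at the transition state of the substituted carbon at carbon path.

What do the two saddle points look like side by side? Taking the two forming bonds as a pair, the mean share of their change in bond order that the two forming bonds have made at the transition state of the substituted carbon at carbon path, 25%, and that at the transition state of the substituted carbon at nitrogen path, 24%, are about the same. How evenly do those bonds move on each path? The synchronicity at the transition state of the substituted carbon at nitrogen path, 0.48, is smaller than that at the transition state of the substituted carbon at carbon path, 0.97. As for the position along the path, the transition state is early in both paths.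

How do the two products stand against the starting molecules? The reaction energy in electronic energy between the separate, relaxed molecules of the two sides at ωB97M-V/def2-TZVP//B3LYP-D3(BJ)/def2-SVP in the gas phase on the substituted carbon at carbon path, -61.3 kcal/mol, is lower than that on the substituted carbon at nitrogen path, -57.2 kcal/mol.

One question remains: how do the barriers look at the level of the geometries? The barrier in electronic energy above the separated molecules at B3LYP-D3(BJ)/def2-SVP in the gas phase on the substituted carbon at carbon path, 4.9 kcal/mol, is higher than that on the substituted carbon at nitrogen path, 3.6 kcal/mol.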